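We put the step on the board and read the groups off it: `CC(=O)O[c:9]1nc[cH:6][n:5][n:2]1.c1cncc([C:4]#[CH:1])c1>>CC(=O)O[c:9]1nc[cH:6][c:4](-c2cccnc2)[cH:1]1.[N:5]#[N:2]`. Partner A is `CC(=O)O[c:9]1nc[cH:6][n:5][n:2]1`, which bears N2, N5, C6 and C9, and partner B is `[CH:1]#[C:4]c1cccnc1`, which bears C1 and C4. Partner A is a six-membered ring with three nitrogens. An acetyloxy group sits on C9, and N2 is the ring neighbour of C9. C6 carries a hydrogen and is bonded to N5, and N5 is bonded to N2. In partner B, a pyridine ring sits on C4, and C1 carries a hydrogen.

The step drawn here, read from left to right, is a Diels-Alder reaction of a triazine or pyridazine with an alkyne in which dinitrogen leaves in the same kinetic step. From the saddle point the path followed at this level leads down to the aromatic ring and dinitrogen and passes the bicyclic adduct's geometry without stopping at a minimum.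

We can count what has to happen. Two bonds form, C9-C1 and C6-C4. Two bonds break, C9-N2 and N5-C6. N2 and N5 leave as dinitrogen. Now the questions for the group. How long are these four bonds at the saddle point? How far has each come? Do the ring bonds start to go while the new bonds are still forming? Which partner gives electrons, and what does it cost to bend each one into shape?

We begin with the geometry. The optimised saddle point has C9-C1 at 2.07 Å and C6-C4 at 2.26 Å and C9-N2 at 1.39 Å and N5-C6 at 1.37 Å at the transition state. We compare the ring bonds with where they began, at C9-N2 measuring 1.33 Å at the reactant end of the path and N5-C6 measuring 1.33 Å.

To speak of progress, we need our terms: charges are IAO charges and bond orders are Wiberg bond orders in the IAO basis, at B3LYP-D3(BJ)/def2-SVP. For the new bonds, C9-C1 has covered 28% of the way to its product bond order at the transition state, and C6-C4 has covered 21% of the way to its product bond order. For the ring bonds, C9-N2 has covered 18% of the way to its product bond order, and N5-C6 has covered 14% of the way to its product bond order. On average the four forming and breaking bonds stand at 20% of their change in bond order, and the saddle point is early.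

What about the sequence along the path? Along the path C9-C1 changes before C9-N2, and the path runs in two stages through a single transition state, with no minimum between them. And what moves as the molecules cross the saddle point? We find a single imaginary frequency of 520i cm-1. Of the stretching of the four forming and breaking bonds in the imaginary mode, C9-C1 makes up 58%, and of the stretching of the four forming and breaking bonds in the imaginary mode, C6-C4 makes up 39%.

Next, the direction of electron flow. Partner B has given up 0.07 e of charge at the transition state, and partner A has taken up 0.07 e of charge at the transition state. The frontier orbitals speak to the same question: the gap from the HOMO of partner B to the LUMO of partner A at B3LYP-D3(BJ)/def2-SVP, 4.5 eV, is smaller than the gap from the HOMO of partner A to the LUMO of partner B at B3LYP-D3(BJ)/def2-SVP, 5.3 eV.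

Before any energy goes on the board, we fix our convention. The setting, unless another is named: free energy (low modes after Grimme, 1 atm), ωB97M-V/def2-TZVP//B3LYP-D3(BJ)/def2-SVP, the gas phase, with a barrier measured from the complex of the two partners. What does the bending cost each partner? The electronic distortion energy of partner B at B3LYP-D3(BJ)/def2-SVP in the gas phase, 12.8 kcal/mol, is smaller than that of partner A, 24.5 kcal/mol. The 24.5 kcal/mol of electronic energy to distort partner A, the 12.8 kcal/mol of electronic energy to distort partner B and the electronic interaction energy of -16.8 kcal/mol between them add up to the barrier of 20.5 kcal/mol in electronic energy above the separated molecules at B3LYP-D3(BJ)/def2-SVP in the gas phase.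

How high is the climb from the complex of the two partners? The calculation gives a barrier of 31.8 kcal/mol at ωB97M-V/def2-TZVP//B3LYP-D3(BJ)/def2-SVP in the gas phase, in free energy (low modes after Grimme, 1 atm), above the complex of the two partners. And where does the step end? Here we write down a reaction energy of -97.4 kcal/mol at ωB97M-V/def2-TZVP//B3LYP-D3(BJ)/def2-SVP in the gas phase, in free energy (low modes after Grimme, 1 atm), between the minima at the two ends of the path.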